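Reacting atoms first, in `C[C:8]1=[C:9](c2cccc(F)c2)[CH2:4][C:7](=[O:2])[CH2:6]1>>C[C:8]([C:9](c1cccc(F)c1)=[CH2:4])=[CH2:6].[C-:7]#[O+:2]`: the ketone carbon C7 carries O2 and has a methylene carbon on each side, C4 and C6. As drawn, from left to right, this step is a cheletropic loss of carbon monoxide from a cyclic ketone to a diene. Reactant `C[C:8]1=[C:9](c2cccc(F)c2)[CH2:4][C:7](=[O:2])[CH2:6]1`: one five-membered ring, running C7, C4, C9, C8, C6 and back to C7, with one ring double bond, C9-C8. Next to those methylenes sit the two alkene carbons: C9 bears a phenyl ring with fluorine meta to the point of attachment, and C8 bears a methyl group. C4 and C6 each carry two hydrogens. The product side has two separate molecules. The diene `[CH2:6]=[C:8](C)[C:9](=[CH2:4])c1cccc(F)c1` is open-chain: C4 and C6 are its two methylene ends, C9 and C8 its two inner carbons. `[C-:7]#[O+:2]` is carbon monoxide, made up of C7 and O2, drawn with a negative charge on C7 and a positive one on O2. Gone on the product side: C4-C7 and C6-C7, the two bonds that held C7 in the ring. No bond between a new pair of atoms appears. C4-C9 rises to a double bond, and C8-C6 rises to a double bond. C9-C8 drops to a single bond. C7-O2 rises to a triple bond.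

Both levels are run on one set of geometries, from B3LYP-D3(BJ)/def2-SVP; all energies are electronic energies in the gas phase; reaction energies are differences between the separate, relaxed molecules of the two sides. This step's reaction energy reads 25.5 kcal/mol at M06-2X/def2-TZVP and 26.7 kcal/mol at ωB97M-V/def2-TZVP; the shift is +1.2 kcal/mol. For this class (454 counted steps), the median shift is +1.8 kcal/mol and eight of ten fall between +1.0 kcal/mol and +2.6 kcal/mol; this step, one of those counted, lies inside that span. With a further step of this class in hand, add 1.8 kcal/mol to its reaction energy at M06-2X/def2-TZVP to estimate the one at ωB97M-V/def2-TZVP, usually to within 0.8 kcal/mol (how far that span reaches from its median); the margin is on the shift between the two levels alone, not on how accurate either level is. Applied to this step, the rule turns 25.5 kcal/mol into 27.3 kcal/mol (plus 1.8 kcal/mol); the value computed at ωB97M-V/def2-TZVP is 26.7 kcal/mol, 0.6 kcal/mol away, inside the margin.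

How often such an estimate holds was counted on some computed cases of the class; for further cases it may hold less often.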